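What can be trusted before any calculation is the drawing, so start there. In `CC[SiH2:1][N:5](C)[C:2](C)=[O:4]` and `C[C:2](=[O:4])[N:5](C)[SiH2:1]C(F)(F)F` the silicon atom Si1 holds two hydrogens, the nitrogen N5 and one further group: an ethyl group in the ethyl member, a trifluoromethyl group in the trifluoromethyl member. N5 also carries a methyl group and the acetyl carbon C2, and C2 is double-bonded to O4. The step itself is `CC[SiH2:1][N:5](C)[C:2](C)=[O:4]>>CC[SiH2:1][O:4]/[C:2](C)=[N:5]/C`, with the same atoms changing partners in both members. Si1-O4 forms and Si1-N5 breaks, while N5-C2 rises to a double bond and C2-O4 drops to a single bond. The one group that differs sits directly on Si1, the atom at which one bond forms and another breaks.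

What might such a placement do? The forecaster reasoned that the outcome would hang on how readily silicon accepts a fifth ligand at the transition state. It argued that a strongly withdrawing trifluoromethyl group should make Si1 a better acceptor for O4, whereas an ethyl group would leave Si1 a poorer one. The forecaster expected the trifluoromethyl member to have the lower barrier, and it also guessed a size for the gap.

The level is ωB97M-V/def2-TZVP//B3LYP-D3(BJ)/def2-SVP in the gas phase and the energies are given in electronic energy, unless something else is named; a barrier is counted from the reactant at its lowest located minimum. On the order of the pair, the blind forecast that the trifluoromethyl member would have the lower barrier holds: the barrier in electronic energy above the reactant at its lowest located minimum at ωB97M-V/def2-TZVP//B3LYP-D3(BJ)/def2-SVP in the gas phase for the trifluoromethyl member, 6.7 kcal/mol, is lower than that for the ethyl member, 13.5 kcal/mol. The blind forecast of 4.0 kcal/mol for the gap by which the trifluoromethyl member would lie below the other, both barriers taken in electronic energy above the reactant at its lowest located minimum at ωB97M-V/def2-TZVP//B3LYP-D3(BJ)/def2-SVP in the gas phase, came out 2.8 kcal/mol too small.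

What separates the two barriers, stated from one member to the other? The barrier in electronic energy above the reactant at its lowest located minimum at ωB97M-V/def2-TZVP//B3LYP-D3(BJ)/def2-SVP in the gas phase of the ethyl member lies 6.8 kcal/mol above that of the trifluoromethyl member.

A pair of barriers says nothing yet about the structures at the top, and those have to be looked at next. The measures need defining before they are used: charges are IAO charges and bond orders are Wiberg bond orders in the IAO basis, at B3LYP-D3(BJ)/def2-SVP. The group stands on Si1, and the two bonds to ask about are Si1-O4 and Si1-N5. How far have these two bonds come at each saddle point? The mean share of their change in bond order that the two forming and breaking bonds have made at the transition state of the ethyl member, 50%, is smaller than that at the transition state of the trifluoromethyl member, 61%.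

Where, then, does each saddle point stand on its path? The transition state of the ethyl member is central, and the transition state of the trifluoromethyl member is late.

Do the charges on the reacting atoms differ, and how evenly do the bonds change? The two members are about the same in the charge on Si1, the charge on N5, the charge on O4 and the synchronicity, all at the transition state.

And where does each step end, once the silyl group has arrived on oxygen? The reaction energy in electronic energy between the separate, relaxed molecules of the two sides at ωB97M-V/def2-TZVP//B3LYP-D3(BJ)/def2-SVP in the gas phase for the trifluoromethyl member, 4.3 kcal/mol, and that for the ethyl member, 4.7 kcal/mol, are about the same.

A second look at the barriers is still open to a careful reader. The barrier in electronic energy above the reactant at its lowest located minimum at B3LYP-D3(BJ)/def2-SVP in the gas phase for the trifluoromethyl member, 9.1 kcal/mol, is lower than that for the ethyl member, 15.8 kcal/mol.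

Does the share of bond change made at the transition state go along with the barrier in this pair?

In this pair the lower barrier in electronic energy above the reactant at its lowest located minimum at ωB97M-V/def2-TZVP//B3LYP-D3(BJ)/def2-SVP in the gas phase goes with the larger mean share of their change in bond order that the two forming and breaking bonds have made at the transition state.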